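Two reactions stand side by side here: `CC(C)(C)O[C@H:2]1[CH:4]=[CH:3][CH2:8]1>>CC(C)(C)O/[CH:2]=[CH:4]/[CH:3]=[CH2:8]` and `c1ccc(O[C@@H:2]2[CH:4]=[CH:3][CH2:8]2)cc1>>c1ccc(O/[CH:2]=[CH:4]/[CH:3]=[CH2:8])cc1`.

Each of the two reactions drawn here, read from left to right, is an electrocyclic ring opening of a cyclobutene.

The single change between the two structures is the group on C2: a tert-butoxy group in the tert-butoxy member, a phenoxy group in the phenoxy member. In both, an oxygen atom joins that group to C2, and the difference lies on the other side of this oxygen, where a tert-butyl group stands in one member and a benzene ring in the other. Each reactant is a four-membered carbon ring made up of C2, C4, C3 and C8, with a double bond between C4 and C3. C2 bears one hydrogen and the oxygen and is a stereocentre as drawn, while C8 carries two hydrogens. Both reactions break the same ring bond, C2-C8. C2-C4 rises to a double bond, C3-C8 rises to a double bond, and C4-C3 drops to a single bond. The changed group therefore sits directly on an atom that loses a bond, as C2 is one end of the breaking bond. The products are open-chain dienes with the carbon sequence C2, C4, C3, C8, a methylene end at C8 and the ether oxygen on C2, the double bond between C2 and C4 being drawn trans.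

Which barrier is the lower is said only for gaps over 1.0 kcal/mol; all barriers here are electronic energies in the gas phase; the energies at both levels rest on the geometries optimised at B3LYP-D3(BJ)/def2-SVP; a barrier means, for both members, the height above the reactant at its lowest located minimum.

At B3LYP-D3(BJ)/def2-SVP the calculation gives 23.4 kcal/mol for the tert-butoxy member and 27.0 kcal/mol for the phenoxy member; between the two lies a gap of 3.6 kcal/mol, the tert-butoxy member being the lower.

At ωB97M-V/def2-TZVP one finds a barrier of 26.5 kcal/mol for the tert-butoxy member and of 30.7 kcal/mol for the phenoxy member: the tert-butoxy member has the lower one, by 4.2 kcal/mol.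

Going from B3LYP-D3(BJ)/def2-SVP to ωB97M-V/def2-TZVP, the barrier of the tert-butoxy member moves by +3.1 kcal/mol, that of the phenoxy member by +3.7 kcal/mol; the gap between the two, counted as the phenoxy member's barrier less the tert-butoxy member's, changes from +3.6 kcal/mol to +4.2 kcal/mol, by 0.6 kcal/mol.

Across 177 counted pairs of 120 reactions in this class, the same change of level moves a barrier by 2.3 kcal/mol in the median and a pair's gap by 0.3 kcal/mol, sizes without sign; eight of ten gaps move by 1.1 kcal/mol or less; counted over the 110 pairs whose gap is called at B3LYP-D3(BJ)/def2-SVP: the same order at ωB97M-V/def2-TZVP in 99, the other order in none, too close to call in 11; the count holds this pair too.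

Where a further pair of the class comes in, the gap at ωB97M-V/def2-TZVP is estimated as the gap at B3LYP-D3(BJ)/def2-SVP, plus or minus 1.1 kcal/mol in eight cases of ten; a barrier by itself moves by 2.3 kcal/mol in the median, at least twice as far as a gap (0.3 kcal/mol); what is counted is how the change of level carries through a pair, not the error of either level.

Worked on this pair: a move of 0.6 kcal/mol, within the 1.1 kcal/mol that eight of ten keep; the order of the two holds, with the tert-butoxy member the lower at B3LYP-D3(BJ)/def2-SVP as at ωB97M-V/def2-TZVP.

How often such an estimate holds was counted on some computed cases of the class; for further cases it may hold less often.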